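`C/[N+:4]([CH2-:7])=[CH:1]/C#N.CO[C:9]#[C:3]C`

Student: How high is the barrier when these two molecules close a ring, and what does the transition state look like?

Tutor: Let us start where the forecaster started, with nothing but the drawings. The forecaster thought at once of a ring closure between two closed-shell molecules. It reasoned that the two ends of each molecule would behave differently. The forecaster argued that the cyano group should leave C1 poorer in electrons than the bare methylene end C7. On the other molecule, the forecaster pictured the methoxy oxygen pushing density toward C3, and it thought that the same oxygen could steady positive charge building on C9. The forecaster concluded that the contact of C1 with C9 should be the productive one at the outset, so C1-C9 was expected to be the shorter of the two new contacts at the saddle point and C7-C3 the longer. As to the height of the climb, the forecaster judged that both molecules should be reactive, but it reasoned that this way of pairing the ends would mismatch their orbital lobes, so a middling barrier was expected. The forecaster thought that the release of energy should pull the saddle point toward the reactants, and it reasoned that the advance of one bond would push it back toward the middle, so it guessed central.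

Now the names, before any number: partner A is `[CH2-:7]/[N+:4](C)=[CH:1]\C#N`, which bears C1, N4 and C7, and partner B is `C[C:3]#[C:9]OC`, which bears C3 and C9. From the drawings, the bonds C1-C9 and C7-C3 form, and the product `COC1=C(C)CN(C)[C@@H]1C#N` holds a five-membered ring.

Geometry is the place to begin. For the bond at the cyano-bearing carbon, the optimised saddle point has a C1-C9 distance of 2.40 Å at the transition state. On that length, the forecast of 2.15 Å for C1-C9 came out 0.25 Å too short. At the methylene end the same structure shows a C7-C3 distance of 2.47 Å. The forecast of 2.45 Å for C7-C3 came out 0.02 Å too short, which counts as a hit.

Next you will ask how much bonding those distances carry. A word on definitions: charges are IAO charges and bond orders are Wiberg bond orders in the IAO basis, at B3LYP-D3(BJ)/def2-SVP. With that settled, the bond order of C1-C9 at the transition state, 0.20, and that of C7-C3, 0.21, are about the same, and the calculation assigns a synchronicity of 0.99 at the transition state. For the pair, on average the two forming bonds stand at 21% of their change in bond order at the transition state. Concerning where the saddle point lies along the path, the blind forecast that the transition state would be central does not hold: this is an early transition state.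

That leaves your question about height. The convention is this: unless something else is named, an energy here is an electronic energy at ωB97M-V/def2-TZVP on geometries from B3LYP-D3(BJ)/def2-SVP in the gas phase, and a barrier is counted from the complex of the two partners. The product end of the path lies at a -75.8 kcal/mol reaction energy in electronic energy between the minima at the two ends of the path at ωB97M-V/def2-TZVP//B3LYP-D3(BJ)/def2-SVP in the gas phase. The climb itself comes out as a barrier of 11.0 kcal/mol in electronic energy above the complex of the two partners at ωB97M-V/def2-TZVP//B3LYP-D3(BJ)/def2-SVP in the gas phase. Set against this number, the blind forecast of 13.0 kcal/mol for the barrier in electronic energy above the complex of the two partners at ωB97M-V/def2-TZVP//B3LYP-D3(BJ)/def2-SVP in the gas phase came out 2.0 kcal/mol too high, which counts as a hit.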